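`CC[CH2:8][C:5]1([N+:4](=[O:6])[O-:2])CCCCC1`

Bonds to make and break, by label: H8-O2, H8-C8 and C5-N4, in this reaction: `CC[CH2:8][C:5]1([N+:4](=[O:6])[O-:2])CCCCC1>>CC[CH:8]=[C:5]1CCCCC1.[N:4](=[O:6])[OH:2]`. The step drawn here, read from left to right, is a five-centre loss of nitrous acid from a nitroalkane.

Reactant, one molecule, `CC[CH2:8][C:5]1([N+:4](=[O:6])[O-:2])CCCCC1`: a cyclohexane ring in which a single ring carbon, C5, carries both substituents, the nitro group through N4 and a propyl chain through C8. C5 bears no hydrogen at all, only its two ring neighbours, C8 and N4. C8 is the chain's methylene carbon attached to the ring; it bears H8, one other hydrogen and the ethyl end of the chain. In the nitro group as drawn, N4 has the formal plus charge, O6 is double-bonded to it, and O2 is single-bonded to it with the formal minus charge. The hydrogen that changes partners is H8: H8-C8 breaks and H8-O2 forms. C5-N4 breaks in the same step, and C8-C5 rises to a double bond. Products, two molecules: `CC[CH:8]=[C:5]1CCCCC1`, whose new double bond stands outside the ring, with C8 now bearing one hydrogen and the ethyl end, and nitrous acid, `[O:6]=[N:4][OH:2]`, with the former H8 on O2 and neither formal charge left.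

In this class one molecule passes through the saddle point; level, geometries and harmonic frequencies: B3LYP-D3(BJ)/def2-SVP; an ideal gas, 298.15 K, 1 atm; barriers count from the reactant at its lowest located minimum. A free energy of activation holds more than the electronic barrier: the changes in zero-point energy and thermal enthalpy, and the entropy change times minus the temperature. This step's barrier goes from 43.3 kcal/mol in electronic energy to 37.1 kcal/mol in free energy: by -6.2 kcal/mol. By itself the entropy term is -1.4 kcal/mol: on one molecule's way to the saddle point, translation and nearly all rotation stay as they were. The class is counted over 94 steps: their median correction is -5.3 kcal/mol, and four in five of them fall between -6.4 kcal/mol and -4.5 kcal/mol; the step told here lies inside that range. Take 5.3 kcal/mol off a further step's electronic barrier to estimate its barrier in free energy; of the class's counted steps at least four in five lay within the margin, 1.1 kcal/mol. On this step the rule predicts 38.0 kcal/mol, the calculation finds 37.1 kcal/mol, 0.9 kcal/mol away, inside the margin.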